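`CO[Si:8]OC.Fc1cccc([SiH3:2])c1`

The question is how high the barrier of the step below stands at each level of theory applied to it, and what reaction energy goes with each barrier.

The answer starts at the two reacting silicon atoms. Si8 in `CO[Si]OC` carries two methoxy groups and nothing else, so it has two bonds and no hydrogen. Si2 in `Fc1cccc([SiH3:2])c1` carries three hydrogens, one of them H2, and a benzene ring with a fluorine meta to the silicon. The reaction as drawn is `CO[Si:8]OC.Fc1cccc([SiH3:2])c1>>CO[SiH:8](OC)[SiH2:2]c1cccc(F)c1`. Comparing the two sides, Si8-Si2 forms, Si8-H2 forms and Si2-H2 breaks. Si8 ends with four bonds: two to the methoxy oxygens, one to Si2 and one to the former H2. Si2 keeps its ring and its two remaining hydrogens. The step drawn here, read from left to right, is an insertion of a silylene into the Si-H bond of a hydrosilane.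

The saddle point and the minima on both sides were optimised at B3LYP-D3(BJ)/def2-SVP, and every other level here is a single point on those structures. How high does the saddle point stand, what separates the two minima, and what happens to each number at another level? Unless the sentence names something else, read every energy as electronic energy at B3LYP-D3(BJ)/def2-SVP in the gas phase and every barrier as measured from the complex of the two partners.

For the geometry's own level, the calculation finds a barrier that comes to 31.9 kcal/mol above the complex of the two partners, in electronic energy at B3LYP-D3(BJ)/def2-SVP in the gas phase. The step as a whole comes out with a reaction energy that comes to -18.1 kcal/mol between the minima at the two ends of the path, in electronic energy at B3LYP-D3(BJ)/def2-SVP in the gas phase.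

Now the single points, one level after the other, beginning with M06-2X/6-31G(d). On the structures already described, the saddle point lies at a barrier that comes to 30.9 kcal/mol above the complex of the two partners, in electronic energy at M06-2X/6-31G(d)//B3LYP-D3(BJ)/def2-SVP in the gas phase. For the whole step there is a reaction energy that comes to -19.4 kcal/mol between the minima at the two ends of the path, in electronic energy at M06-2X/6-31G(d)//B3LYP-D3(BJ)/def2-SVP in the gas phase. How does that barrier stand against the geometry's own level? Set against B3LYP-D3(BJ)/def2-SVP, M06-2X/6-31G(d)//B3LYP-D3(BJ)/def2-SVP moves the barrier, counted from the complex of the two partners, by 1.0 kcal/mol: the two values count as about the same; both barriers are in electronic energy in the gas phase.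

The remaining level is ωB97M-V/def2-TZVP. Its single point yields a barrier that comes to 28.2 kcal/mol above the complex of the two partners, in electronic energy at ωB97M-V/def2-TZVP//B3LYP-D3(BJ)/def2-SVP in the gas phase. The two ends of the step are separated by a reaction energy that comes to -19.0 kcal/mol between the minima at the two ends of the path, in electronic energy at ωB97M-V/def2-TZVP//B3LYP-D3(BJ)/def2-SVP in the gas phase. The same question applies to this barrier. Set against B3LYP-D3(BJ)/def2-SVP, ωB97M-V/def2-TZVP//B3LYP-D3(BJ)/def2-SVP lowers the barrier, counted from the complex of the two partners, by 3.7 kcal/mol; both barriers are in electronic energy in the gas phase.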